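Student: In this amide shift, which carbon of the chain that the carbamoyl group crosses is most positive at the transition state of the three places?

Tutor: The reaction as drawn is `[H]/N=[C:8](\[C:5](N)=O)[C:9](N)=[C:3](C)C>>C[C:3](C)([C:5](N)=O)[C:9](N)=[C:8]=N`. The reactant is an imine whose carbon bears a primary amide group and an amino-substituted alkene ending in two methyl groups. The product has the amide carbon on the dimethyl carbon, beside an amino-substituted carbon double-bonded to a carbon-nitrogen cumulene end. C5-C3 forms and C5-C8 breaks, and the reacting atoms make a ring of four atoms at the transition state.

Reactant end of the path, transition state, product end: in that order, the labelled atoms' IAO charges, at B3LYP-D3(BJ)/def2-SVP, in e: C5 0.40, 0.38, 0.43; C8 0.11, 0.05, 0.09; C9 0.07, 0.21, 0.00; C3 -0.01, -0.07, 0.01.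

C9 is the alkene carbon that bears the amino group, and it sits between the imine carbon and the dimethyl carbon; of the three places it is at the transition state that C9 is most positive: by 0.14 e against the reactant end of the path, by 0.21 e against the product end.

Once more in the order reactant end of the path, transition state, product end, the bonds that change have these Wiberg orders (IAO basis, at B3LYP-D3(BJ)/def2-SVP): C5-C3 0.01, 0.60, 0.92; C5-C8 0.93, 0.54, 0.01; C8-C9 1.04, 1.08, 1.70; C9-C3 1.65, 1.04, 0.95.

The amide carbon C5 is an end of both the new bond and the broken one, and among the bonds that form or break the one furthest along at the transition state is C5-C3, which forms, at 66% of its change in bond order; the one least far along is C5-C8, which breaks, at 43%.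

A synchronicity of 1 would mean that the bonds that form or break (C5-C3 and C5-C8) have all gone through the same share of their change in bond order at the transition state; it is 0.79, and the bonds that only change their order are not counted in it.

The transition state has a single imaginary frequency of 813i cm-1; of the stretching of the two forming and breaking bonds in that mode C5-C8 makes up the largest share, 53%.

Added up over the changing bonds that end at one atom, the Wiberg orders at the reactant end of the path, at the transition state and at the product end come to: C9 (C8-C9 and C9-C3): 2.69, 2.12, 2.65, lowest at the transition state.

Lowest at the transition state, by 0.10 or more against both ends, in 84, neither lowest nor highest by that much in 15, highest in 1: that is how the sum of the orders of an atom's changing bonds stands in every 100 labelled carbon and hydrogen atoms, in the steps computed for this set as this one was, that have two or more such bonds and are more positive at the transition state than at either end of the path; C9 is among the 84 with the lowest sum at the transition state.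

For the migration of the amide group from the imine carbon to the dimethyl carbon the calculation finds a 70.3 kcal/mol barrier in electronic energy above the minimum at the reactant end of the path at ωB97M-V/def2-TZVP//B3LYP-D3(BJ)/def2-SVP in the gas phase.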